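`C[C:6]#[N+:9][CH-:7]/[C:3](C)=[C:8](/c1cccnc1)[CH3:2]`

C6, the nitrile carbon, carries a methyl group and is bound to N9, and N9 is bound to C7, the ylide carbon bearing one hydrogen. C7 is joined to C3, which holds a second methyl group and a double bond to C8. C8 carries a pyridine ring and the methyl carbon C2, and H2 is one of the hydrogens on C2. The step is drawn as `C[C:6]#[N+:9][CH-:7]/[C:3](C)=[C:8](/c1cccnc1)[CH3:2]>>C/[CH:6]=[N:9]/[CH:7]=[C:3](/C)[C:8](c1cccnc1)=[CH2:2]`. As drawn, from left to right, this step is a [1,6] shift of hydrogen from a methyl group, cis to the dipole on the far carbon of the vinyl group, to the nitrile carbon of a C-vinyl nitrile ylide, giving a 2-azatriene. The C2-H2 bond breaks and the C6-H2 bond forms. C2-C8 rises to a double bond, C3-C7 rises to a double bond, C8-C3 drops to a single bond, and C6-N9 drops from a triple to a double bond.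

The saddle point and the minima on both sides were optimised at B3LYP-D3(BJ)/def2-SVP in the gas phase. M06-2X/6-31G(d) and M06-2X/6-311+G(d,p) enter as single points on those geometries. How high is the barrier of this step at each level? How far does the number differ from level to level? Unless something else is named, an energy here is an electronic energy at B3LYP-D3(BJ)/def2-SVP in the gas phase and a barrier is counted from the reactant at its lowest located minimum.

The shifts come ahead of the barriers themselves. With B3LYP-D3(BJ)/def2-SVP as the reference, M06-2X/6-31G(d)//B3LYP-D3(BJ)/def2-SVP gives a barrier, counted from the reactant at its lowest located minimum, that is 2.0 kcal/mol higher, in electronic energy in the gas phase. A second single point on the same structures uses another basis set, and with B3LYP-D3(BJ)/def2-SVP as the reference, M06-2X/6-311+G(d,p)//B3LYP-D3(BJ)/def2-SVP gives a barrier, counted from the reactant at its lowest located minimum, that is 3.0 kcal/mol higher, in electronic energy in the gas phase.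

The barriers themselves start from the level of the geometry, where the step costs an 11.5 kcal/mol barrier in electronic energy above the reactant at its lowest located minimum at B3LYP-D3(BJ)/def2-SVP in the gas phase. The first single-point level yields a 13.5 kcal/mol barrier in electronic energy above the reactant at its lowest located minimum at M06-2X/6-31G(d)//B3LYP-D3(BJ)/def2-SVP in the gas phase. The second yields a 14.5 kcal/mol barrier in electronic energy above the reactant at its lowest located minimum at M06-2X/6-311+G(d,p)//B3LYP-D3(BJ)/def2-SVP in the gas phase.

Now the overall step, which ends at `C=C(/C(C)=C\N=C\C)c1cccnc1`. For this change the calculation finds a reaction energy of -21.5 kcal/mol in electronic energy between the reactant and the product, each at its lowest located minimum at B3LYP-D3(BJ)/def2-SVP in the gas phase. The first single-point level yields a reaction energy of -24.4 kcal/mol in electronic energy between the reactant and the product, each at its lowest located minimum at M06-2X/6-31G(d)//B3LYP-D3(BJ)/def2-SVP in the gas phase. The second yields a reaction energy of -24.6 kcal/mol in electronic energy between the reactant and the product, each at its lowest located minimum at M06-2X/6-311+G(d,p)//B3LYP-D3(BJ)/def2-SVP in the gas phase.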